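`CCC(=O)C[N+:8]([B-:3](F)(F)[CH2:4][CH:2]=[CH2:1])=[CH2:5]`

How does the allyl group get from boron to the imine carbon in this adduct, and how high is the barrier on the way?

A good place to begin is with the bonds that have to be made and broken: C1-C5 has to be made and C4-B3 has to be broken, in this step as drawn: `CCC(=O)C[N+:8]([B-:3](F)(F)[CH2:4][CH:2]=[CH2:1])=[CH2:5]>>CCC(=O)C[N:8]([B:3](F)F)[CH2:5][CH2:1][CH:2]=[CH2:4]`. As drawn, from left to right, this step is a transfer of the allyl group from boron to the imine carbon within the adduct of an allylborane with an imine, over a ring of six, giving an aminoborane.

Let us read the left side slowly, atom by atom. B3 carries two fluorine atoms, the nitrogen N8 and the carbon C4. C4 is a methylene joined to C2, and C2 is double-bonded to the terminal methylene C1. N8 is double-bonded to the methylene C5, and it also carries a chain that runs through a methylene to a ketone with an ethyl group. As drawn, N8 has a formal plus charge and B3 a formal minus charge.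

Now the right side. Both formal charges are gone. C5 is a methylene bonded to N8 and to C1. C2-C4 rises to a double bond, C1-C2 drops to a single bond, and N8-C5 drops to a single bond. The fluorine atoms and the ketone chain stand as they did on the left. Trace the atoms and you find the ring of six from the class of the step: C1, C2, C4, B3, N8 and C5.

With the structures read, we can walk along the path from the reactant end, and for that you need the conventions. Please note that here the level is B3LYP-D3(BJ)/def2-SVP in the gas phase, energies are told in electronic energy and a barrier is measured from the minimum at the reactant end of the path, save where something else is named. Note too that by bond order is meant the Wiberg bond order in the IAO basis.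

The atoms to watch are C1 and C5, and with them the bond C4-B3. 3% of the way along the stretch of the path in which the bonds change, the electronic energy at B3LYP-D3(BJ)/def2-SVP in the gas phase lies 2.8 kcal/mol above the minimum at the reactant end of the path; C1-C5 measures 2.77 Å (bond order 0.07), C4-B3 measures 1.68 Å (0.81).

Where along the path does the transition state lie? The transition state comes at 46% of the stretch of the path in which the bonds change. The atoms C1, C2, C4, B3, N8 and C5 lie there roughly as in the boat form of cyclohexane.

How high does the energy stand at that saddle point? The climb comes out as a 9.4 kcal/mol barrier at B3LYP-D3(BJ)/def2-SVP in the gas phase, in electronic energy, above the minimum at the reactant end of the path. Beside it stands a 13.2 kcal/mol barrier at ωB97M-V/def2-TZVP//B3LYP-D3(BJ)/def2-SVP in the gas phase, in electronic energy, above the minimum at the reactant end of the path.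

How far have the forming and breaking bonds come at that point? At the transition state the two forming and breaking bonds stand, on average, at 40% of their change in bond order; under 40% counts as early and over 60% as late, so it is central; the per cent of the stretch measures something else, the place on the way.

And do C1-C5 and C4-B3 change together, or one after the other? Along the path C1-C5 and C4-B3 change together. C1-C5 has made half of its change by 50% of the stretch of the path in which the bonds change, and C4-B3 has made half of its change by 52% of that stretch. Along the path the bonds change in one stage.

Look once more at C1-C5 and C4-B3. 100% of the way along the stretch of the path in which the bonds change, the electronic energy at B3LYP-D3(BJ)/def2-SVP in the gas phase lies 16.9 kcal/mol below the minimum at the reactant end of the path; C1-C5 measures 1.59 Å (bond order 0.95), C4-B3 measures 2.59 Å (0.05).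

From the point at 100% of that stretch the energy has 9.8 kcal/mol yet to fall to the minimum at the product end of the path. The calculation puts the step at a -26.7 kcal/mol reaction energy at B3LYP-D3(BJ)/def2-SVP in the gas phase, in electronic energy, between the minima at the two ends of the path.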